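Let us start with what is drawn. The dipole `[CH2:7]=[N+:8]=[N-:6]` has a methylene end, C7, a central nitrogen N8 with the formal positive charge, and a terminal nitrogen N6 with the negative one. The alkene `[CH2:9]=[C:1](C)[Si](C)(C)C` carries a methyl group and a trimethylsilyl group on C1, while C9 is a plain methylene end. C7-C1 forms and N6-C9 forms, so a five-membered ring closes, giving `C[C:1]1([Si](C)(C)C)[CH2:7][N:8]=[N:6][CH2:9]1`, and C1 ends up bonded to four non-hydrogen neighbours.

How high is the climb? The forecaster reasoned that C9 would ordinarily receive the dipole carbon, so this orientation should be the less natural one. It expected the fully substituted C1 to push the barrier above that of the unsubstituted parent cycloaddition. The forecaster thought the silyl group could give some of that back by stabilising developing charge on the adjacent carbon. For the reaction energy, one would expect a strong release, since two new sigma bonds should replace a pi bond and a delocalised dipole. The forecaster assumed that the quaternary carbon would take something off that release.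

Now we need energies, so we fix our convention: what follows is electronic energy at ωB97M-V/def2-TZVP on geometries from B3LYP-D3(BJ)/def2-SVP in the gas phase wherever nothing else is named, with each barrier counted from the separated molecules. For this saddle point we write on the board a barrier of 16.7 kcal/mol in electronic energy above the separated molecules at ωB97M-V/def2-TZVP//B3LYP-D3(BJ)/def2-SVP in the gas phase. On the height of the climb, the blind forecast of 17.0 kcal/mol for the barrier in electronic energy above the separated molecules at ωB97M-V/def2-TZVP//B3LYP-D3(BJ)/def2-SVP in the gas phase came out 0.3 kcal/mol too high, which counts as a hit. The product side comes in at a reaction energy of -37.4 kcal/mol in electronic energy between the separate, relaxed molecules of the two sides at ωB97M-V/def2-TZVP//B3LYP-D3(BJ)/def2-SVP in the gas phase. The blind forecast of -35.0 kcal/mol for the reaction energy in electronic energy between the separate, relaxed molecules of the two sides at ωB97M-V/def2-TZVP//B3LYP-D3(BJ)/def2-SVP in the gas phase came out 2.4 kcal/mol too high.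

Next we walk through the kinds of energy. With vibrations at rest included, going from electronic energy to electronic energy with zero-point energy at B3LYP-D3(BJ)/def2-SVP in the gas phase raises the barrier, counted from the separated molecules, by 1.8 kcal/mol. The enthalpy of activation is the difference in heat content between the saddle point and the reactants, thermal terms included. Here going from electronic energy to enthalpy at B3LYP-D3(BJ)/def2-SVP in the gas phase moves the barrier, counted from the separated molecules, by 0.9 kcal/mol, which counts as about the same. Then going from electronic energy to free energy (harmonic, 1 atm) at B3LYP-D3(BJ)/def2-SVP in the gas phase raises the barrier, counted from the separated molecules, by 13.7 kcal/mol, and we note a barrier of 30.4 kcal/mol in free energy (harmonic, 1 atm) above the separated molecules at ωB97M-V/def2-TZVP//B3LYP-D3(BJ)/def2-SVP in the gas phase. Treating the low modes differently, we get a barrier of 30.6 kcal/mol in free energy (low modes after Grimme, 1 atm) above the separated molecules at ωB97M-V/def2-TZVP//B3LYP-D3(BJ)/def2-SVP in the gas phase. Changing the standard state leaves us with a barrier of 28.5 kcal/mol in free energy (harmonic, 1 M) above the separated molecules at ωB97M-V/def2-TZVP//B3LYP-D3(BJ)/def2-SVP in the gas phase.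

Last, the same geometries at other levels: the barrier in electronic energy above the separated molecules in the gas phase, always with the saddle point and the minima on both sides as optimised at B3LYP-D3(BJ)/def2-SVP, comes to 12.9 kcal/mol at B3LYP-D3(BJ)/def2-SVP, 12.2 kcal/mol at PBE0-D3(BJ)/def2-SVP, 13.9 kcal/mol at PBE0-D3(BJ)/def2-TZVP and 16.7 kcal/mol at ωB97M-V/def2-TZVP. Against the geometry's own level, set against B3LYP-D3(BJ)/def2-SVP, PBE0-D3(BJ)/def2-SVP//B3LYP-D3(BJ)/def2-SVP moves the barrier, counted from the separated molecules, by 0.7 kcal/mol, which counts as about the same, both in electronic energy in the gas phase. With the other basis, set against B3LYP-D3(BJ)/def2-SVP, PBE0-D3(BJ)/def2-TZVP//B3LYP-D3(BJ)/def2-SVP raises the barrier, counted from the separated molecules, by 1.1 kcal/mol, both in electronic energy in the gas phase.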